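A: How high is the barrier for this amide to turn?

B: Start from the drawing. `n1[c:2]2c(cc(c1)-c1ccc(c(OC)c1)OC)ns[c:7]2[NH:3][C:5](=[O:1])[CH3:4]` The neural network potential OrbMol v2 supplied both energies and geometries.

A: What do you see on it?

B: A pyridine ring fused to an isothiazole ring, with a dimethoxyphenyl group on the pyridine ring, away from the amide. C7 belongs to the isothiazole ring and is bonded to the ring sulfur, to the fusion carbon C2 and to the amide nitrogen N3.

A: And what moves there?

B: The motion is a rotation about the carbon-nitrogen bond in an N-aryl amide. The axis is C5-N3: C5 carries O1 and the methyl carbon C4, while N3 carries H3 and C7.

A: The drawing gives connections alone. Which atom faces O1 at each end of the path?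

B: C7 and H3 trade places: C7 is on the side of O1 at the start, H3 at the end. At the transition state C7 and H3 straddle the carbonyl plane and lean toward O1. The dihedral angle O1-C5-N3-H3 reads 67° in the transition state, against about 180° at the start and about 5° at the end. The dihedral angle O1-C5-N3-C7 is about 0° at the start, -64° at the saddle point and about 180° at the end.

A: What happens to the bonds at the axis, and does N3 keep its shape?

B: C5-N3 goes from 1.37 Å at the start to 1.47 Å in the transition structure and to 1.39 Å at the end. The sum of the three bond angles at N3 moves from 360° through about 340° in the transition state to 360°. C5-O1 is 1.22 Å at the start, 1.19 Å in the transition state and 1.21 Å at the end. C5-C4 goes from 1.50 Å at the start to 1.49 Å at the saddle point and to 1.50 Å at the end.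

A: Does the fused ring system stay put during all this?

B: The group joined through C7-N3 turns as well. The twist about C7-N3 (zero when flat) goes from about 0° at the start to about 40° at the transition state and to about 60° at the end.

A: Then back to my opening question. What does the turn cost?

B: The scale is gas-phase electronic energy, from the first minimum, except where stated. The turn takes a climb of 19.7 kcal/mol in electronic energy to the saddle point, and the thermal correction gives a free energy barrier of 19.6 kcal/mol at 298 K (low modes after Grimme). The path started from one starting conformer. The end lies 7.7 kcal/mol above the start in electronic energy. That leaves 12.0 kcal/mol in electronic energy for the reverse step. In free energy at 298 K, the end minus the start is 7.9 kcal/mol.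

A: What stands behind these energies?

B: The potential mimics ωB97M-V in def2-TZVPD.

A: Is this the only route for the turn?

B: Only one of the two ways over the top was followed.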